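The forecaster could see the two drawn reactants, the drawn product and the list of bonds that change; it could see no energy, no length and no bond order. The reaction is `NC(C=O)[CH:8]=[O:9].[H][H]>>NC(C=O)[CH2:8][OH:9]`. As for names, partner A is `[H][H]`, which bears Ha and Hb, and partner B is `NC(C=O)[CH:8]=[O:9]`, which bears C8 and O9. The structures alone fix the bookkeeping. Partner B carries two aldehyde groups and an amino group on one central carbon, and only the aldehyde group built from C8 and O9 takes part. C8-Hb forms, O9-Ha forms, and Ha-Hb breaks. C8-O9 drops to a single bond. The four reacting atoms close a ring of four atoms at the transition state, and the product is the alcohol `NC(C=O)CO`.

From this picture the forecaster reasoned that the four-membered arrangement would force the bond of partner A to stretch before either new bond could give anything back. It thought that orbital overlap in such an array would be poor, so that the barrier should fall in the range it assumed for uncatalysed additions of this kind. The forecaster judged the amino group and the second aldehyde group to be secondary influences that would cancel, and it therefore expected a barrier in the middle of that range. On geometry, the forecaster pictured Hb arriving at C8 as a hydride-like fragment and Ha arriving at O9 as a proton-like fragment. It reasoned that the hydride-like transfer would be the harder motion, so that the bond to carbon should still be the longer of the two new bonds at the saddle point. The forecaster inferred from the expected progress of both new bonds that the transition state would lie late on the path.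

The geometry of the optimised saddle point comes before any energy. On the carbon side the structure has C8-Hb measuring 1.44 Å at the transition state, to be set against C8-Hb measuring 1.10 Å at the product end of the path. The blind forecast of 1.45 Å for C8-Hb at the transition state was 0.01 Å too long, which counts as a hit. On the oxygen side the same structure shows O9-Ha measuring 1.42 Å, and the finished alcohol has O9-Ha measuring 0.97 Å at the product end of the path. For this second distance, the blind forecast of 1.25 Å for O9-Ha at the transition state was 0.17 Å too short. The bond of partner A is found as Ha-Hb measuring 1.00 Å, against Ha-Hb measuring 0.76 Å at the reactant end of the path. The motion across the top is described by a single imaginary frequency of 2103i cm-1; within that mode, O9-Ha makes up 45% of the stretching of the three forming and breaking bonds in the imaginary mode, and Ha-Hb makes up 39% of the stretching of the three forming and breaking bonds in the imaginary mode.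

The height of the saddle point needs a convention: energies are given in electronic energy at ωB97M-V/def2-TZVP//B3LYP-D3(BJ)/def2-SVP in the gas phase, unless something else is named, and a barrier is counted from the complex of the two partners. The cost can be divided between the two partners, starting from the separated molecules: the 14.4 kcal/mol of electronic energy to distort partner A, the 22.2 kcal/mol of electronic energy to distort partner B and the electronic interaction energy of 29.3 kcal/mol between them add up to the barrier of 65.9 kcal/mol in electronic energy above the separated molecules at B3LYP-D3(BJ)/def2-SVP in the gas phase. Counted along the path itself, the addition ends with a -23.0 kcal/mol reaction energy in electronic energy between the minima at the two ends of the path at ωB97M-V/def2-TZVP//B3LYP-D3(BJ)/def2-SVP in the gas phase. The climb to the four-membered ring is a barrier in electronic energy above the complex of the two partners at ωB97M-V/def2-TZVP//B3LYP-D3(BJ)/def2-SVP in the gas phase that comes to 67.7 kcal/mol. The blind forecast of 73.0 kcal/mol for the barrier in electronic energy above the complex of the two partners at ωB97M-V/def2-TZVP//B3LYP-D3(BJ)/def2-SVP in the gas phase was 5.3 kcal/mol too high.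

What remains is the position of the saddle point between its two ends, which is a question of bond orders; bond orders are Wiberg bond orders in the IAO basis and charges are IAO charges, at B3LYP-D3(BJ)/def2-SVP. Bond by bond, Ha-Hb stands at 73% of its change in bond order at the transition state, while C8-Hb stands at 42% of its change in bond order. For the bond to oxygen, O9-Ha stands at 18% of its change in bond order. The carbonyl bond appears as C8-O9 with a bond order of 1.15. Electron density has moved between the partners as well: partner A has given up 0.36 e of charge at the transition state. Over the whole set, the three forming and breaking bonds have made 44% of their change in bond order on average at the transition state. On the location along the path, the blind forecast that the transition state would be late does not hold: this is a central transition state.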